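`CC(C)C[C:6]#[N+:9][N-:4]/[C:7](C)=[N:2]/C1CC1`

The bond I have to make is C6-N2, in this step: `CC(C)C[C:6]#[N+:9][N-:4]/[C:7](C)=[N:2]/C1CC1>>CC(C)C[c:6]1[n:2](C2CC2)[c:7](C)[n:4][n:9]1`. The drawing has no bond that breaks. I read the reactant atom by atom. C6 carries the isobutyl group and is drawn triple to N9. N9 bears the formal positive charge, N4 the formal negative one. C7 carries the methyl group, is drawn single to N4 and double to N2. N2 carries the cyclopropyl group. In the product, all five of these atoms stand in a five-membered ring.

The step drawn here, read from left to right, is a ring closure of an N-imidoyl nitrile imine to a 4H-1,2,4-triazole.

I take the saddle point and the minima on both sides as optimised at B3LYP-D3(BJ)/def2-SVP, in gas phase. Every other level is a single point on those geometries. So I have three questions. How high is the barrier at the geometry's own level? What do the other levels give for this saddle point? By how much does each differ from the geometry's own level?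

I need a convention before any energy: unless something else is named, an energy here is an electronic energy at B3LYP-D3(BJ)/def2-SVP in the gas phase and a barrier is counted from the reactant at its lowest located minimum.

I start at the geometry's own level, where the calculation has a 6.2 kcal/mol barrier at B3LYP-D3(BJ)/def2-SVP in the gas phase, in electronic energy, above the reactant at its lowest located minimum. Now the first family of single points. I begin with a 7.1 kcal/mol barrier at M06-2X/6-31G(d)//B3LYP-D3(BJ)/def2-SVP in the gas phase, in electronic energy, above the reactant at its lowest located minimum. Next I write down a 6.7 kcal/mol barrier at M06-2X/6-311+G(d,p)//B3LYP-D3(BJ)/def2-SVP in the gas phase, in electronic energy, above the reactant at its lowest located minimum. The third entry is a 7.4 kcal/mol barrier at M06-2X/def2-TZVP//B3LYP-D3(BJ)/def2-SVP in the gas phase, in electronic energy, above the reactant at its lowest located minimum. I turn to the second family. Here I note a 5.2 kcal/mol barrier at ωB97X-D/6-311+G(d,p)//B3LYP-D3(BJ)/def2-SVP in the gas phase, in electronic energy, above the reactant at its lowest located minimum. Its companion entry is a 5.7 kcal/mol barrier at ωB97X-D/def2-TZVP//B3LYP-D3(BJ)/def2-SVP in the gas phase, in electronic energy, above the reactant at its lowest located minimum.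

Now the far end of the path, the product. I keep the same order of levels. The geometry's own level puts down a -52.2 kcal/mol reaction energy at B3LYP-D3(BJ)/def2-SVP in the gas phase, in electronic energy, between the reactant and the product, each at its lowest located minimum. The first single point brings a -59.5 kcal/mol reaction energy at M06-2X/6-31G(d)//B3LYP-D3(BJ)/def2-SVP in the gas phase, in electronic energy, between the reactant and the product, each at its lowest located minimum. The second brings a -57.6 kcal/mol reaction energy at M06-2X/6-311+G(d,p)//B3LYP-D3(BJ)/def2-SVP in the gas phase, in electronic energy, between the reactant and the product, each at its lowest located minimum. The third brings a -56.3 kcal/mol reaction energy at M06-2X/def2-TZVP//B3LYP-D3(BJ)/def2-SVP in the gas phase, in electronic energy, between the reactant and the product, each at its lowest located minimum. In the second family I find a -59.6 kcal/mol reaction energy at ωB97X-D/6-311+G(d,p)//B3LYP-D3(BJ)/def2-SVP in the gas phase, in electronic energy, between the reactant and the product, each at its lowest located minimum. Beside it I place a -58.9 kcal/mol reaction energy at ωB97X-D/def2-TZVP//B3LYP-D3(BJ)/def2-SVP in the gas phase, in electronic energy, between the reactant and the product, each at its lowest located minimum.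

Back to the barrier, for the shifts, in the same order.

In electronic energy in the gas phase, the change from B3LYP-D3(BJ)/def2-SVP to M06-2X/6-31G(d)//B3LYP-D3(BJ)/def2-SVP moves the barrier, counted from the reactant at its lowest located minimum, by 0.9 kcal/mol: the two values count as about the same.

Next, in electronic energy in the gas phase, the change from B3LYP-D3(BJ)/def2-SVP to M06-2X/6-311+G(d,p)//B3LYP-D3(BJ)/def2-SVP moves the barrier, counted from the reactant at its lowest located minimum, by 0.5 kcal/mol: the two values count as about the same.

Then, in electronic energy in the gas phase, the change from B3LYP-D3(BJ)/def2-SVP to M06-2X/def2-TZVP//B3LYP-D3(BJ)/def2-SVP raises the barrier, counted from the reactant at its lowest located minimum, by 1.2 kcal/mol.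

Finally, in electronic energy in the gas phase, the change from B3LYP-D3(BJ)/def2-SVP to ωB97X-D/def2-TZVP//B3LYP-D3(BJ)/def2-SVP moves the barrier, counted from the reactant at its lowest located minimum, by 0.5 kcal/mol: the two values count as about the same.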